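A: The ring of reacting atoms at the saddle point has six members, and it belongs to this step: `C[Se@](=O)[CH2:2][CH2:9][O:6][C:5](C)=[O:7]>>C[C:5]([OH:7])=[O:6].C[Se@](=O)[CH:2]=[CH2:9]`.

B: Name the six for me, in their order around that ring.

A: They run H2, O7, C5, O6, C9 and C2.

B: And what does the reactant look like as drawn?

A: It is an open chain. C2 is bonded to selenium, which also carries a methyl group and an oxygen atom. C2 is joined to C9, and C9 carries the ester oxygen O6. C5 is the carbon of the ester group, with its own methyl group and with O7 as its double-bonded oxygen.

B: Which hydrogen is in play?

A: H2, one of the two hydrogens on C2, the carbon next to selenium. The other hydrogen stays on C2, and C9 keeps both of its hydrogens.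

B: Where does H2 go?

A: To the carbonyl oxygen of the ester group. H2-O7 forms and H2-C2 breaks in the same step.

B: And at the other end of the chain?

A: C9-O6 breaks, so the ester group comes away from the chain. C2-C9 rises to a double bond.

B: What happens at the ester carbon, then?

A: Its two oxygens trade roles. O6-C5 rises to a double bond, and C5-O7 drops to a single bond.

B: So one bond forms, two break and three others change order. What comes out?

A: Two molecules: acetic acid, `CC(=O)O`, and `C=C[Se@](C)=O`, with a vinyl group on selenium. Selenium keeps its methyl group and its oxygen, and none of its bonds stands among those that change.

B: How high is the step?

A: No structure was relaxed in a solvent: each number there rests on single points at the gas-phase geometries and is set against the gas phase; energies are electronic, at B3LYP-D3(BJ)/def2-SVP, the barrier counted from the minimum at the reactant end of the path; 0.5 kcal/mol or less counts as about the same. The calculation gives the step a barrier of 44.3 kcal/mol in the gas phase.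

B: With the conductor-like model, acetonitrile raises the barrier by 2.3 kcal/mol; toluene raises it by 1.2 kcal/mol.

A: With SMD, acetonitrile raises the barrier by 2.6 kcal/mol; toluene raises it by 1.4 kcal/mol.

B: The conductor-like model and SMD lie within 0.5 kcal/mol of each other in the barrier, for each solvent.

A: Charges are IAO charges. The named atoms as drawn are H2, O7, C5, O6, C9 and C2: H2-O7 forms, H2-C2 breaks, C9-O6 breaks, C2-C9 rises to a double bond, O6-C5 rises to a double bond, and C5-O7 drops to a single bond.

B: The named atoms bear 0.34 e more charge, whatever its sign, at the transition state than at the reactant end of the path. Take 100 steps computed alike whose named atoms bear over 0.10 e more charge, signs aside, at the transition state: acetonitrile in the conductor-like model lowers the barrier in 64 of them, leaves it about the same in 20 and raises it in 16; this step is among the 16 with the higher barrier; in SMD acetonitrile raises this step's barrier.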